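Boron bearing two methoxy groups sits on a five-membered carbon ring, with bromine on the ring carbon next door: `CO[B:1](OC)[C@@H:8]1[CH:5]=[CH:9][CH:4]=[C:2]1Br>>CO[B:1](OC)[C:2]1(Br)[CH:8]=[CH:5][CH:9]=[CH:4]1`.

The step drawn here, read from left to right, is a [1,5]-sigmatropic shift of a boryl group around a cyclopentadiene ring.

In `CO[B:1](OC)[C@@H:8]1[CH:5]=[CH:9][CH:4]=[C:2]1Br`, C8 is the one saturated ring carbon: it carries B1 and one hydrogen, and its neighbour in the ring, C2, carries the bromine. The two ring double bonds as drawn are C2-C4 and C9-C5, while C8-C5 and C4-C9 are single. C4, C9 and C5 each carry one hydrogen.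

B1-C8 breaks and B1-C2 forms in the same step. In the ring, C2-C4 drops to a single bond and C9-C5 drops to a single bond, while C8-C5 rises to a double bond and C4-C9 rises to a double bond. What is new in `CO[B:1](OC)[C:2]1(Br)[CH:8]=[CH:5][CH:9]=[CH:4]1`: C2 is now the saturated ring carbon and bears both B1 and the bromine, and C8 is left with its one hydrogen.

Barriers from the reactant at its lowest located minimum, in electronic energy, in the gas phase, on geometries optimised at B3LYP-D3(BJ)/def2-SVP. This step's barrier reads 18.7 kcal/mol at M06-2X/def2-TZVP and 19.9 kcal/mol at ωB97M-V/def2-TZVP, a move by +1.2 kcal/mol. In its class, 92 steps computed alike, the same change comes to +0.9 kcal/mol in the median and to between +0.1 kcal/mol and +1.4 kcal/mol in eight of ten: this step lies inside that span. For a next step of this class computed alike, add the class's median to its barrier at M06-2X/def2-TZVP and allow 0.8 kcal/mol either way for the barrier at ωB97M-V/def2-TZVP: of the steps counted, eight of ten or more bear that out. Taken as it is, this step's barrier at M06-2X/def2-TZVP misses the one at ωB97M-V/def2-TZVP by 1.2 kcal/mol; the sum comes to 19.6 kcal/mol with the median, 0.3 kcal/mol away: within the allowance. This step is one of the 92 steps counted.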